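The bonds that have to be made and broken are read from the labelled reaction `[BH3-:8][NH3+:3].C/[N:1]=[CH:2]/c1ccco1>>[BH2:8][NH2:3].C[NH:1][CH2:2]c1ccco1`. The step drawn here, read from left to right, is a transfer of two hydrogens from an amine borane to an imine. On the product side, H3-N1 and H8-C2 are new bonds, and H3-N3 and B8-H8 are gone. H3 passes from N3 to N1, and H8 passes from B8 to C2. C2-N1 drops to a single bond. The left side holds two molecules. The amine borane `[BH3-:8][NH3+:3]` has B8 joined to N3, with three hydrogens on each of these atoms, H8 among those on B8 and H3 among those on N3; the drawing puts a formal negative charge on B8 and a formal positive charge on N3. The imine `C/[N:1]=[CH:2]/c1ccco1` carries a methyl group on N1, and C2 bears one hydrogen and a furan ring, attached through the ring carbon next to the ring oxygen. The right side also holds two molecules. In `[BH2:8][NH2:3]`, B8 and N3 each carry two hydrogens, and the formal charges are gone. The amine `C[NH:1][CH2:2]c1ccco1` has N1 bonded to the methyl group, to C2 and to the former H3, while C2 carries two hydrogens, the former H8 being one, beside the furan ring. The two levels differ in how the energy is computed, not in the structures: the geometries are those of B3LYP-D3(BJ)/def2-SVP; by reaction energy is meant the difference between the separate, relaxed molecules of the two sides; all energies are electronic energies in the gas phase. The reaction energy of this step is -27.4 kcal/mol at M06-2X/def2-TZVP, -26.6 kcal/mol at ωB97M-V/def2-TZVP: a shift of +0.8 kcal/mol. For this class (127 counted steps), the same change of level shifts the reaction energy by +1.2 kcal/mol in the median, by +0.8 kcal/mol to +1.6 kcal/mol in eight of ten; this step is among those counted and lies at the lower end of that span. With a further step of this class in hand, its reaction energy at M06-2X/def2-TZVP plus 1.2 kcal/mol stands for the one at ωB97M-V/def2-TZVP, give or take 0.4 kcal/mol, that span's farthest reach from its median; the margin is on the shift between the two levels alone, not on how accurate either level is. For this step the rule yields -27.4 kcal/mol plus 1.2 kcal/mol, that is -26.2 kcal/mol; the calculation at ωB97M-V/def2-TZVP has -26.6 kcal/mol, 0.4 kcal/mol away, inside the margin.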